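`N#Cc1ccc([C:3]2=[CH:2][CH2:9]O[CH2:1]2)cc1`

Which bonds change when this ring gives up dihydrogen, and how far does its barrier depend on the kind of calculation?

Let us begin with what sits around the atoms that react. A benzene ring stands on C3, and it carries a cyano group at the position opposite that link. The ring oxygen stands next to C1 on one side and next to C9 on the other. Here is the reaction as drawn: `N#Cc1ccc([C:3]2=[CH:2][CH2:9]O[CH2:1]2)cc1>>N#Cc1ccc(-[c:3]2[cH:2][cH:9]o[cH:1]2)cc1.[H][H]`.

As drawn, from left to right, this step is a loss of dihydrogen from a five-membered ring (a 1,4-elimination across the ring).

Now take the reactant piece by piece. Its five-membered ring runs from C3 to C2, on to C9, through the oxygen to C1, and back to C3. C3 and C2 share the one double bond of that ring. C3 bears the aryl group and no hydrogen, while C2 bears one hydrogen. C9 and C1 are the two methylene carbons, each bonded to the oxygen and each carrying two hydrogens. C9 is joined to C2, and C1 is joined to C3. Of those hydrogens, H9 sits on C9 and H1 sits on C1, and these are the two that leave.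

Two bonds to hydrogen break: H9-C9 and C1-H1. One bond forms, H9-H1, and it gives the second product, `[H][H]`. In the ring, C9-C2 rises to a double bond, C3-C1 rises to a double bond, and C2-C3 drops to a single bond. No bond of the benzene ring or the cyano group stands among those that change. The ring product, `N#Cc1ccc(-[c:3]2[cH:2][cH:9]o[cH:1]2)cc1`, is a furan with the aryl group on C3, and C9 and C1 now bear one hydrogen each.

Gas phase, electronic energies, barriers from the reactant at its lowest located minimum; the geometries come from B3LYP-D3(BJ)/def2-SVP. This step's barrier is 52.4 kcal/mol at B3LYP/def2-SVP and 51.2 kcal/mol at B3LYP-D3(BJ)/def2-SVP: it moves by -1.2 kcal/mol. The 149 steps of its class computed alike show -1.5 kcal/mol in the median for that change, eight of ten between -2.1 kcal/mol and -0.9 kcal/mol: this step lies inside that span. Add the class's median to a barrier at B3LYP/def2-SVP: in eight of ten or more of these steps the sum lay within 0.6 kcal/mol of the barrier at B3LYP-D3(BJ)/def2-SVP; on a next step of the class allow for as much. On this step itself 52.4 kcal/mol with the median added gives 50.9 kcal/mol, 0.3 kcal/mol from the 51.2 kcal/mol at B3LYP-D3(BJ)/def2-SVP: within that allowance.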